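`C[BH-:5](C)[N+:1](Cc1ccccc1)=[CH2:4]`

In the reactant, boron B5 bears two methyl groups and the hydrogen H5, while its neighbour N1 bears a benzyl group and is double-bonded to the methylene carbon C4. The step is drawn as `C[BH-:5](C)[N+:1](Cc1ccccc1)=[CH2:4]>>C[B:5](C)[N:1](Cc1ccccc1)[CH3:4]`. As drawn, from left to right, this step is a hydride shift from boron to carbon in the Lewis adduct of a borane and an imine. The step starts from the Lewis adduct of the borane and the imine, and the B-N bond stays; the saddle point and the path are computed here for that adduct alone, in the gas phase. The left-hand structure, `[CH2:4]=[N+:1](Cc1ccccc1)[BH-:5](C)C`, has a formal positive charge on N1 and a formal negative charge on B5, and the two charges cancel over the molecule. The right-hand structure, `C[B:5](C)[N:1]([CH3:4])Cc1ccccc1`, has no formal charge on any atom. Both structures hold the same atoms, with one molecule on each side of the arrow, and they are isomers. On the product side, H5-C4 is the new bond, and B5-H5 is gone. C4-N1 drops to a single bond. The methylene carbon C4, now holding the former H5, is a methyl group on N1 in the product. B5 has four bonded neighbours on the left of the arrow and three on the right. C4 has three bonded neighbours on the left and four on the right. The two atoms between which H5 changes partner are both attached to N1 in each drawing, and the chain B5, N1, C4 links them. For both reaction energies the reactant side's energy is taken off the product side's: a difference between the reactant and the product, each at its lowest located minimum; in this class one molecule becomes another; geometries, harmonic frequencies and energies are all computed at B3LYP-D3(BJ)/def2-SVP in the gas phase. The electronic reaction energy of this step, -36.1 kcal/mol, becomes -34.8 kcal/mol with zero-point energy: the correction amounts to +1.3 kcal/mol. The correction is a change in zero-point energy, the energy that every vibration keeps even at absolute zero: no molecule is gained or lost here, so the correction reflects stiffer or softer vibrations, not more or fewer of them. For the 14,077 computed steps of whatever class in which one molecule becomes another, the largest with 26 non-hydrogen atoms, the corrections centre on a median of 0.0 kcal/mol, with four in five between -0.9 kcal/mol and +1.8 kcal/mol; without a class to go by, the estimate is the electronic reaction energy itself, give or take 1.8 kcal/mol. For the 90 steps counted in this class alone the correction has a median of +1.8 kcal/mol and spans +1.1 kcal/mol to +2.8 kcal/mol in four cases of five; this step lies inside that range. Knowing the class sharpens the estimate: add 1.8 kcal/mol to the electronic reaction energy of a further step to reach the one with zero-point energy, margin 1.0 kcal/mol (how far that range reaches from its median); both margins are on the correction between the two kinds of energy, neither on the level's own error. This step by the coarser rule: -36.1 kcal/mol unchanged, against -34.8 kcal/mol from the calculation, a gap of 1.3 kcal/mol, inside that rule's margin of 1.8 kcal/mol. The class's rule, worked likewise: -36.1 kcal/mol plus 1.8 kcal/mol gives -34.3 kcal/mol, 0.5 kcal/mol from the computed -34.8 kcal/mol, inside the class's margin of 1.0 kcal/mol; the nearer estimate is the class's.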